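Start with what is drawn. The reactant `C[C:3](=[O:6])[C@@H:5](C)[C:7]#[N:9]` is a ketone whose carbonyl carbon C3 carries a methyl group and the oxygen O6. Next to it sits C5, which holds a hydrogen, a methyl group and the cyano group made of C7 and N9. The product `[C-:7]#[N+:9][O:6]/[C:3](C)=[CH:5]\C` has the same atoms arranged differently. The cyano group has left C5 and now hangs from O6 through its nitrogen, with C7 as the free end bearing a formal negative charge and N9 a formal positive one. Two bonds carry the event: N9-O6 forms and C5-C7 breaks. Alongside, C5-C3 rises to a double bond, and C3-O6 drops to a single bond. The reacting atoms C5, C3, O6, N9 and C7 close a ring of five atoms at the transition state.

What would one guess from these drawings alone? The forecaster reasoned that the bond to be broken is a strong one and that the new bond to oxygen is weak. It reasoned that the new bond would close only once the cyano group had come away from C5 and swung round. The forecaster therefore expected the breaking to come ahead of the forming. It pictured an ion-pair-like region behind the transition state in which the cyano group would turn before closing onto oxygen, so the path should run in two stages. The forecaster judged the product side to be the poorer one in energy and, with the weak new bond, expected a late transition state. It expected such a cyano shift to cost a lot and committed to a figure on that reasoning.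

Now walk the path. Two conventions come in here: the level is B3LYP-D3(BJ)/def2-SVP in the gas phase and the energies are given in electronic energy, unless something else is named; a barrier is counted from the minimum at the reactant end of the path, and the bond orders are of Wiberg's kind, in the IAO basis. The thing to look at near the start is how close the nitrogen already stands to the oxygen while the cyano carbon still sits on C5: 2% into the stretch of the path in which the bonds change, the electronic energy at B3LYP-D3(BJ)/def2-SVP in the gas phase stands at 46.0 kcal/mol above the minimum at the reactant end of the path; N9-O6 is 2.03 Å long (bond order 0.12), C5-C7 is 1.49 Å long (1.04).

Next, look for the top of the hill and for the state of the same two bonds around it. In the calculation, the transition state lies at 68% of the stretch of the path in which the bonds change. Just beyond it, with the nitrogen at the oxygen and the cyano carbon drawing off from C5, 75% into the stretch of the path in which the bonds change, the electronic energy at B3LYP-D3(BJ)/def2-SVP in the gas phase stands at 116.3 kcal/mol above the minimum at the reactant end of the path; N9-O6 is 1.40 Å long (bond order 0.97), C5-C7 is 2.19 Å long (0.33).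

Which bond moves when? The calculation finds that N9-O6 reaches half of its change at 38% of the stretch of the path in which the bonds change, and that C5-C7 reaches half of its change at 63% of that stretch. On the sequence: the blind forecast that C5-C7 would change before N9-O6 along the path does not hold: along the path N9-O6 changes before C5-C7. On the profile: the forecast that the path would run in two stages does not hold: along the path the bonds change in one stage. On the place of the saddle point: the forecast that the transition state would be late holds: judged by how far the bond changes have come, the transition state is late.

How high is the hill? The calculation gives a barrier of 116.9 kcal/mol in electronic energy above the minimum at the reactant end of the path at B3LYP-D3(BJ)/def2-SVP in the gas phase. A single-point check on the same geometries gives a barrier of 117.6 kcal/mol in electronic energy above the minimum at the reactant end of the path at ωB97M-V/def2-TZVP//B3LYP-D3(BJ)/def2-SVP in the gas phase. On the height: the blind forecast of 52.0 kcal/mol for the barrier in electronic energy above the minimum at the reactant end of the path at B3LYP-D3(BJ)/def2-SVP in the gas phase came out 64.9 kcal/mol too low.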